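Off the drawing: the nitrone `C=C/[CH:4]=[N+:6](/C)[O-:3]` carries a vinyl group and one hydrogen on C4 and a methyl group on N6. C4 is double-bonded to N6, N6 has the formal plus charge, and O3, singly bonded to N6, has the formal minus charge. The imine `C/[CH:7]=[N:9]/C` is neutral: C7 bears a methyl group and one hydrogen, N9 bears a methyl group, and C7 and N9 share the double bond.

The whole step as drawn: `C=C/[CH:4]=[N+:6](/C)[O-:3].C/[CH:7]=[N:9]/C>>C=C[C@@H:4]1[N:6](C)[O:3][C@H:7](C)[N:9]1C`.

As drawn, from left to right, this step is a 1,3-dipolar cycloaddition of a nitrone to an imine.

Two bonds form, both between the molecules. C4-N9 forms, joining the nitrone carbon to the imine nitrogen. O3-C7 forms, joining the nitrone oxygen to the imine carbon. C4-N6 drops to a single bond, and N9-C7 drops to a single bond. N6-O3 is drawn as a single bond on both sides of the arrow. The double bond of the vinyl group stands on both sides as well, and its carbons take no part in the bonds that change.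

What is new in the product `C=C[C@@H:4]1[N:6](C)[O:3][C@H:7](C)[N:9]1C` is a five-membered ring, running C4, N6, O3, C7, N9, and neither N6 nor O3 has a formal charge any more. C4 now bears the vinyl group, its hydrogen and two ring nitrogens, N6 and N9. C7 now bears its methyl group, its hydrogen, O3 and N9. Both carbons are drawn as stereocentres.

Barriers from the separated molecules, in electronic energy, in the gas phase, on geometries optimised at B3LYP-D3(BJ)/def2-SVP. The barrier of this step: 13.5 kcal/mol at B3LYP-D3(BJ)/def2-SVP; 18.8 kcal/mol at B3LYP-D3(BJ)/def2-TZVP; the move, +5.3 kcal/mol. That move has a median of +5.0 kcal/mol in its class (47 steps computed alike) and runs from +4.0 kcal/mol to +6.0 kcal/mol in eight of ten: this step lies inside that span. Add the class's median to a barrier at B3LYP-D3(BJ)/def2-SVP: in eight of ten or more of these steps the sum lay within 1.0 kcal/mol of the barrier at B3LYP-D3(BJ)/def2-TZVP; on a next step of the class allow for as much. For this step too the sum came within the allowance: 18.5 kcal/mol, 0.3 kcal/mol from its barrier at B3LYP-D3(BJ)/def2-TZVP; without the median added the miss is 5.3 kcal/mol; this step is one of the 47 steps counted.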